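`CSc1ccc([N:3]=[N+:8]=[N-:6])cc1.N#C[C:1](C#N)=[CH2:7]>>CSc1ccc([N:3]2[N:8]=[N:6][C:1](C#N)(C#N)[CH2:7]2)cc1`

`N#CC[N:3]=[N+:8]=[N-:6].N#C[C:1](C#N)=[CH2:7]>>N#CC[N:3]1[N:8]=[N:6][C:1](C#N)(C#N)[CH2:7]1`

The pair shown is made of two reactions of a single class: each time, from left to right as drawn, a 1,3-dipolar cycloaddition of an azide to an alkene.

Same in the 4-(methylthio)phenyl member and the cyanomethyl member: the left-hand side holds the alkene, with C7 as its methylene end, double-bonded to C1, and two cyano groups on C1. Beside it stands an azide chain N3, N8, N6, with a formal positive charge on N8 and a formal negative charge on N6. The right-hand side is one molecule each time, with a five-membered ring of N3, N8, N6, C1 and C7 and no formal charges.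

New on the right: N3-C7 forms, joining the substituted azide nitrogen to the methylene end, and N6-C1 forms, joining the terminal azide nitrogen to the carbon with the two cyano groups. No connection between atoms is gone outright. C7-C1 drops to a single bond, and in the drawing N3-N8 drops to a single bond too.

The one change is the group on N3. In the 4-(methylthio)phenyl member, N3 is bonded to a carbon of a phenyl ring, and the methylthio substituent stands para to that carbon, further off. In the cyanomethyl member, N3 is bonded to a methylene carbon bearing a cyano group, whose carbon is two bonds from N3. Either way the group stands directly on N3, an atom whose bonds change: on the azide at left, on the ring at right.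

Reaction energies are ranked with their signs, the more negative being the lower, and not ranked at 1.0 kcal/mol or less apart; for both members the reaction energy is taken between the separate, relaxed molecules of the two sides, right-hand side less left-hand side; the same structures, those optimised in the gas phase, are used in both media; neither the kind of energy nor the level changes: each number is an electronic reaction energy at B3LYP-D3(BJ)/def2-SVP.

The reaction energies in the gas phase are -16.8 kcal/mol (the 4-(methylthio)phenyl member) and -18.2 kcal/mol (the cyanomethyl member); the two differ by 1.4 kcal/mol, with the cyanomethyl member the lower.

In a conductor-like polarizable continuum model of toluene, -17.0 kcal/mol is computed as the reaction energy of the 4-(methylthio)phenyl member, -18.3 kcal/mol as that of the cyanomethyl member: a difference of 1.3 kcal/mol, and the cyanomethyl member lies lower.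

The cyanomethyl member's reaction energy less the 4-(methylthio)phenyl member's equals the energy of an exchange on paper, in which the cyanomethyl member's reaction runs forwards and the 4-(methylthio)phenyl member's backwards.

Putting the conductor-like model of toluene in place of the gas phase shifts the 4-(methylthio)phenyl member's reaction energy by -0.2 kcal/mol and the cyanomethyl member's by -0.1 kcal/mol: the difference goes from -1.4 kcal/mol to -1.3 kcal/mol, a change of 0.1 kcal/mol.

In this class, where 837 pairs of 758 reactions are counted, one reaction energy shifts by 0.5 kcal/mol and a pair's difference by 0.3 kcal/mol (median sizes); in eight pairs out of ten the difference changes by 0.7 kcal/mol at most; ranking is possible in the gas phase for 574 pairs: in the conductor-like model of toluene the ranking comes out the same in 541, opposite in none, too close to call in 33; the pairs counted for the class include this pair.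

For one more pair from the class, the difference in the conductor-like model of toluene can be put equal to the one in the gas phase, a rule that is off by 0.7 kcal/mol or less eight times out of ten; the ranking is kept in 541 of 574 ranked pairs; a difference changes by 0.3 kcal/mol in the median, a reaction energy on its own shifts by 0.5 kcal/mol: more, though not twice as much; the accuracy of the continuum model is not what these counts test.

In this pair the difference changes by 0.1 kcal/mol, within the rule's 0.7 kcal/mol; the cyanomethyl member stays the lower member, in the gas phase and in the conductor-like model of toluene.

How often such an estimate holds was counted on some computed cases of the class; for further cases it may hold less often.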